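`CS[C:7](=[S:5])[O:1][C:3]1([CH3:2])CCCC1`

One bond has to be made, H2-S5, and two have to be broken, H2-C2 and C3-O1, in `CS[C:7](=[S:5])[O:1][C:3]1([CH3:2])CCCC1>>CS[C:7]([SH:5])=[O:1].C1CC[C:3](=[CH2:2])C1`. The step drawn here, read from left to right, is a Chugaev elimination.

What is the starting molecule? It is a xanthate ester. C7 carries three atoms: S5 by a double bond, O1 by a single bond, and the sulfur of a methylthio group. O1 links C7 to C3.

What sits at C3? This carbon bears no hydrogen. It holds O1, the methyl carbon C2 and two methylene groups of a ring. That ring is a five-membered carbocycle, and its other four members are all methylene groups.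

Where does the hydrogen come from? H2 is one of the three hydrogens of the methyl group on C3. The ring methylene groups carry hydrogens as well, but the step as drawn takes H2 from C2.

Which atoms take part? At the saddle point the reacting atoms form a ring of six atoms: C2, H2, S5, C7, O1 and C3.

Which other bonds change? C2-C3 rises to a double bond, O1-C7 rises to a double bond, and C7-S5 drops to a single bond. The methylthio group stays attached to C7 throughout.

What comes out? The step gives two molecules. In `CS[C:7](=[O:1])[SH:5]`, S5 now bears a hydrogen and C7 is a carbonyl carbon. In `[CH2:2]=[C:3]1CCCC1`, the ring carries an exocyclic methylene group, and C3 bears no oxygen.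

Gas phase, electronic energies, barriers from the reactant at its lowest located minimum; the geometries come from B3LYP-D3(BJ)/def2-SVP.

From M06-2X/def2-TZVP to ωB97M-V/def2-TZVP this step's barrier goes from 35.8 kcal/mol to 34.7 kcal/mol: by -1.1 kcal/mol.

Among the 73 steps of its class computed alike the median move is -1.6 kcal/mol; between -2.0 kcal/mol and -1.1 kcal/mol lie eight of ten: this step lies at the upper edge of that span.

In eight of ten or more of these steps the class's median, added to the barrier at M06-2X/def2-TZVP, gave the barrier at ωB97M-V/def2-TZVP to within 0.5 kcal/mol: on a next step of the class computed alike allow for that much.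

On this step itself 35.8 kcal/mol with the median added gives 34.2 kcal/mol, 0.5 kcal/mol from the 34.7 kcal/mol at ωB97M-V/def2-TZVP: within that allowance; without the median added the miss is 1.1 kcal/mol; this step is one of the 73 steps counted.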